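I start with the drawing.

`C1c2cc(c(OC)cc2C([C@@H]1[CH2:7][C@H:4]1[N:8]([CH2:5][CH2:2][CH2:6][CH2:3]1)[CH2:1]c1ccccc1)=O)OC`

I begin at the methoxy end. A pair of methoxy groups sits on neighbouring carbons of a benzene ring. That ring is fused to a carbocycle holding a ketone. I walk along that carbocycle. The ketone carbon is bonded to a stereocentre, and the stereocentre carries the methylene C7. A further methylene joins the stereocentre back to the benzene ring. I leave the fused system through C7 and reach C4, another stereocentre. Now I am in the saturated ring: C4-C3, C3-C6, C6-C2, C2-C5, C5-N8, and N8 back to C4. C3, C6, C2 and C5 are plain methylenes with nothing on them. N8 carries the methylene C1, and C1 carries a phenyl ring. C4 and N8 are bonded, which puts C7 and C1 on neighbouring ring atoms. I will watch that pair.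

No bond forms or breaks: this is a piperidine ring passing out of its chair.

The fused system and the phenyl ring hang from C7 and C1. The drawing leaves several things open. Which way do C7 and C1 point at the start? What shape does the ring reach? Does the geometry at N8 change along the way? Does the ring pucker more deeply? How tall is the climb, and where does the step end?

The origin of the geometries and energies is OrbMol v2, which is a neural network potential.

I take the questions in order. The chair is the one in which C7 on C4 is equatorial and C1 on N8 is axial. The path starts from this chair, which need not be the lower one. The two minima are a chair and a twist-boat.

The potential aims to copy ωB97M-V with def2-TZVPD.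

Now I follow the geometry along the path. At the transition state the sum of the three bond angles at N8 comes to 336°; it is about 340° in the chair and about 340° in the twist-boat. The ring's puckering amplitude is 0.56 Å in the chair, 0.56 Å in the transition state and 0.77 Å in the twist-boat. I have the shape at all the stops. I turn to the energies.

The zero is the first minimum, in gas-phase electronic energy.

The climb takes a barrier of 9.3 kcal/mol.

The path began from a single starting conformer.

The step ends 5.1 kcal/mol above its start. That leaves a return barrier of 4.2 kcal/mol.

The step ends before the other chair, which was left out.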